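`N/[CH:2]=[C:3](\N)[CH:6]=[CH2:4]`

C2-C4 is the one bond to make in `N/[CH:2]=[C:3](\N)[CH:6]=[CH2:4]>>N[C@H:2]1[CH2:4][CH:6]=[C:3]1N`, and no bond has to break. The steps of one class all share one pattern of changing bonds between the same elements; in this step a carbon-carbon bond forms, a carbon-carbon single bond becomes a double bond and two carbon-carbon double bonds become single bonds; the members are steps that start from one molecule, taken from a public data set and computed anew. The sorting looks at the changing bonds and at which of them share an atom, at nothing beyond in the molecule; the members hold up to 10 non-hydrogen atoms.

What does the starting molecule look like at these atoms? It is an open chain of four carbons, a diene in the order C2, C3, C6, C4, with double bonds between C2 and C3 and between C6 and C4, joined by the single bond C3-C6. C2 is one end of the chain and carries an amino group and one hydrogen. C3 carries the second amino group, drawn cis to the first across their double bond. C6 carries one hydrogen, and C4 is the methylene end.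

Which way does each bond change? C2-C4 closes between the two chain ends. C3-C2 drops to a single bond, C6-C4 drops to a single bond, and C3-C6 rises to a double bond.

What is new in the product? A four-membered carbon ring now stands in place of the chain. C2 bears its amino group and hydrogen as a ring stereocentre, C4 is a ring methylene, and the ring double bond has the amino group on C3 and a hydrogen on C6.

Both barriers are electronic energies in the gas phase, counted from the minimum at the reactant end of the path, on geometries from B3LYP-D3(BJ)/def2-SVP. From B3LYP-D3(BJ)/def2-SVP to ωB97M-V/def2-TZVP this step's barrier goes from 33.1 kcal/mol to 34.2 kcal/mol: by +1.1 kcal/mol. That move has a median of +1.2 kcal/mol in its class (388 steps computed alike) and runs from -0.1 kcal/mol to +2.5 kcal/mol in eight of ten: this step lies inside that span. The class moves by +1.2 kcal/mol in the median, by less than its allowance; on a single step the median may help or not; what carries over to a next step computed alike is the barrier at B3LYP-D3(BJ)/def2-SVP plus the class's median, with an allowance of 1.3 kcal/mol, as an estimate of the barrier at ωB97M-V/def2-TZVP: the sum lay that near in eight of ten or more of the steps counted. This step's own barriers, 33.1 kcal/mol at B3LYP-D3(BJ)/def2-SVP and 34.2 kcal/mol at ωB97M-V/def2-TZVP, differ by 1.1 kcal/mol; adding the median gives 34.3 kcal/mol and leaves 0.1 kcal/mol: within the allowance. This step is itself among the 388 steps counted.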